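Read as drawn, the groups on and next to the reacting atoms can be taken directly from the reaction `CCC(=O)c1cccc[c:5]1[O:9]/[C:6](C)=[N:1]/C>>CCC(=O)c1cccc[c:5]1[N:1](C)[C:6](C)=[O:9]`. On the left stands the imidate `CCC(=O)c1cccc[c:5]1[O:9]/[C:6](C)=[N:1]/C`, on the right the amide `CCC(=O)c1cccc[c:5]1[N:1](C)[C:6](C)=[O:9]`. In the reactant the aromatic carbon C5 bears O9, and one ring neighbour of C5 bears a propanoyl group, a ketone carbonyl with an ethyl group on its far side. The other ring neighbour of C5 carries hydrogen. O9 links C5 to C6. C6 carries a methyl group and is joined by a double bond to N1, and N1 carries a methyl group of its own.

The step drawn here, read from left to right, is a Chapman rearrangement.

The reacting atoms of the drawn reactant form a chain that runs C5, O9, C6, N1, with N1 three bonds from C5 along that chain. Reading across the arrow, C5-N1 forms and C5-O9 breaks, so the aromatic ring passes from O9 to N1. In the same step O9-C6 rises to a double bond and C6-N1 drops to a single bond. One bond forms, one breaks, and two change their order.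

The product can be read in the same way. N1 now has three groups on it: the aromatic ring through C5, its methyl group, and C6. C6 has become the carbonyl carbon of an acetyl group, still with its methyl group, and O9 is the oxygen of that carbonyl, bonded to C6 alone. The propanoyl group stays on its ring carbon, so in the product it stands next to the ring carbon that bears nitrogen. None of its atoms appears among the reacting atoms, and its carbonyl is drawn alike on both sides of the arrow.

Both methyl groups also stay where they were, on C6 and on N1. Reactant and product are isomers: the atoms on the left are the atoms on the right, both molecules are drawn neutral, and no hydrogen changes its place. The drawings fix the two ends of the step. The path that joins those ends is the matter of the calculation.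

At B3LYP-D3(BJ)/def2-SVP in the gas phase: electronic energies, counted from the minimum at the reactant end of the path; a bond's progress is the share made of its change in Wiberg bond order between the path's two ends. 32.1 kcal/mol up to the saddle point, -20.6 kcal/mol from end to end of the path. At the saddle point C5-N1 measures 1.76 Å (bond order 0.57) and C5-O9 measures 1.57 Å (bond order 0.71). At the saddle point the two forming and breaking bonds have come 43% of their way on the mean; its class, 111 steps computed alike, has a median of 46%, with eight of ten from 45% to 47%: this step lies under the lower end of that span. Up to a reaction energy of -18.7 kcal/mol, their median, these steps make up the more downhill half, with saddle points at a median of 46%; the other half at 46%: within a point of each other: in this class the two halves do not part; this step is of the more downhill half. Over 116 classes computed alike the classes' saddle points lie at a median of 27% in the most downhill third of the classes, by their median reaction energies (-107.7 kcal/mol to -31.9 kcal/mol), of 40% in the middle third and of 51% in the third at the uphill end (-6.0 kcal/mol to +37.8 kcal/mol); this step's class, at -18.7 kcal/mol, stands in the middle third; for related steps textbooks know this direction, the more downhill the earlier the saddle point, as the Hammond postulate. Within one point of the median of this step's class: there lie eight of ten or more of its steps, and so much a next step of the class has to allow for.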